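At the reactant end of the path two molecules lie side by side in a complex, with every bond still as drawn. One partner is `[H]/[N:8]=[NH+:3]/[CH-:9]N`: a chain in which an amino group sits on the carbon C9, C9 carries a formal negative charge and is bonded to N3, N3 carries a formal positive charge and one hydrogen, and N3 is doubly bonded to the terminal nitrogen N8, which also holds one hydrogen. The other partner is water, `[OH2:1]`, with the oxygen O1 and the hydrogen H1. The product is `N[CH2:9][NH:3][NH:8][OH:1]`, a single chain without formal charges. Reading one drawing against the other gives the list of changes. C9-H1 forms. N8-O1 forms. O1-H1 breaks. Water is thus split across the two ends of the three-atom unit C9, N3, N8: its hydrogen goes to the carbon, and its hydroxyl group goes to the terminal nitrogen.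

Three questions are open. Where on the path does the transition state lie? How high is the barrier? And how do the three bond changes stand relative to each other at the top? Two conventions are needed to follow the path: the bond orders are of Wiberg's kind, in the IAO basis, and barriers are counted from the complex of the two partners; unless something else is named they are given in electronic energy, in the gas phase, at B3LYP-D3(BJ)/def2-SVP.

The place to look near the start of the stretch is H1, held by O1 and facing C9, and the gap between O1 and N8. In the calculation, 2% into the stretch of the path in which the bonds change, the electronic energy at B3LYP-D3(BJ)/def2-SVP in the gas phase stands at 29.0 kcal/mol above the complex of the two partners; C9-H1 is 1.82 Å long (bond order 0.08), N8-O1 is 2.44 Å long (0.04), O1-H1 is 0.99 Å long (0.80).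

The next thing to look at is the summit itself. As for its place, the transition state lies at 28% of the stretch of the path in which the bonds change. At this summit, H1 stands between its old partner and its new one, and the distance from O1 to N8 is the quantity to read beside it: 28% into the stretch of the path in which the bonds change, the electronic energy at B3LYP-D3(BJ)/def2-SVP in the gas phase stands at 55.0 kcal/mol above the complex of the two partners; C9-H1 is 1.27 Å long (bond order 0.58), N8-O1 is 2.32 Å long (0.32), O1-H1 is 1.42 Å long (0.34). The climb comes out as a barrier of 55.0 kcal/mol in electronic energy above the complex of the two partners at B3LYP-D3(BJ)/def2-SVP in the gas phase. On the same geometries, a second functional yields a barrier of 60.6 kcal/mol in electronic energy above the complex of the two partners at ωB97M-V/def2-TZVP//B3LYP-D3(BJ)/def2-SVP in the gas phase.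

Which of the changes has come further at the saddle point? For the two bonds to H1, O1-H1 and C9-H1 are about equally far along at the transition state. For the bond to nitrogen, at the transition state, N8-O1 is less advanced than C9-H1. As to the shape of the whole profile, the path has a single stage.

Beyond the summit, what remains to be followed is the hydroxyl group on its way to the terminal nitrogen, with H1 now to be sought on the carbon. The computed structure near the product end of the stretch shows how things stand there: 95% into the stretch of the path in which the bonds change, the electronic energy at B3LYP-D3(BJ)/def2-SVP in the gas phase stands at 24.7 kcal/mol above the complex of the two partners; C9-H1 is 1.09 Å long (bond order 0.92), N8-O1 is 1.71 Å long (0.79), O1-H1 is 2.20 Å long (0.02).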